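Could you walk me through this step, `C=[N:2][CH:6](N)[CH:4](N)[CH:3]=C>>N/[CH:6]=[CH:4]\N.C=[N:2][CH:3]=C`: which bonds change, and in what order?

Gladly. Start with what is drawn. N2 carries a methylene group through a double bond and is joined to C6. C6 and C4 are neighbours, and each of them carries one amino group. C4 is joined to C3, and C3 carries a methylene end through its own double bond. Comparing the two sides, you can see that two bonds break, C4-C3 and C6-N2, and that a new bond, C3-N2, forms. C6-C4 rises to a double bond. One fragment is `N/[CH:6]=[CH:4]\N`, holding C6 and C4 with their amino groups. The other is `C=[CH:3][N:2]=C`, holding N2 and C3.

From these structures alone the forecaster reasoned that a concerted thermal exchange of these bonds would be unfavourable and that the path would be strongly distorted, and it expected the barrier to reflect that. The forecaster expected C4-C3 to stretch ahead, since it mistook that vinylic bond for an allylic one and reasoned that cleaving it should leave an allyl-type fragment (in fact a vinyl-type one) and a C4 centre stabilised by its amino lone pair. Cleaving C6-N2 should instead leave an iminyl-type nitrogen, which the forecaster, on that mistaken premise, took to be less stabilised. The forecaster reasoned that C3-N2 would close and C6-N2 would finish breaking only past the transition state. It concluded that the transition state would be late, with bond breaking advanced and the new bond still long. It also expected a plateau-like region past the saddle and so a passage in two stages.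

Now to the calculation. From here on, energies are given in electronic energy at B3LYP-D3(BJ)/def2-SVP in the gas phase, unless something else is named, and a barrier is counted from the minimum at the reactant end of the path. Throughout, by bond order is meant the Wiberg bond order in the IAO basis.

Along the path, read the bonds C3-N2, C4-C3 and C6-N2. 3% into the stretch of the path in which the bonds change, the electronic energy at B3LYP-D3(BJ)/def2-SVP in the gas phase stands at 28.6 kcal/mol above the minimum at the reactant end of the path; C3-N2 is 2.04 Å long (bond order 0.15), C4-C3 is 1.56 Å long (0.97), C6-N2 is 1.46 Å long (0.96).

Where does the transition state lie? The transition state comes at 48% of the stretch of the path in which the bonds change. The blind forecast that the transition state would be late does not hold: judged by how far the bond changes have come at the transition state, 52% on average (under 40% early, over 60% late), the transition state is central; the per cent of the stretch says where it lies on the way, which is another measure.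

How high is that saddle? The calculation gives a barrier in electronic energy above the minimum at the reactant end of the path at ωB97M-V/def2-TZVP//B3LYP-D3(BJ)/def2-SVP in the gas phase that comes to 69.2 kcal/mol. Beside it stands a barrier in electronic energy above the minimum at the reactant end of the path at B3LYP-D3(BJ)/def2-SVP in the gas phase that comes to 61.8 kcal/mol. The blind forecast of 45.0 kcal/mol for the barrier in electronic energy above the minimum at the reactant end of the path at B3LYP-D3(BJ)/def2-SVP in the gas phase was 16.8 kcal/mol too low.

Do the bonds change together or one after the other? C3-N2 reaches half of its change at 24% of the stretch of the path in which the bonds change; C4-C3 reaches half of its change at 46% of that stretch; C6-N2 reaches half of its change at 73% of that stretch. The sequence: the blind forecast that C4-C3 would change before C3-N2 along the path does not hold: along the path C4-C3 lags behind C3-N2. The forecast that the path would run in two stages does not hold: the path runs in one stage.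

Now return to the same three bonds, C3-N2, C4-C3 and C6-N2, at one further point. 51% into the stretch of the path in which the bonds change, the electronic energy at B3LYP-D3(BJ)/def2-SVP in the gas phase stands at 61.6 kcal/mol above the minimum at the reactant end of the path; C3-N2 is 1.48 Å long (bond order 0.92), C4-C3 is 2.04 Å long (0.39), C6-N2 is 1.57 Å long (0.78). This point lies right beside the transition state, so the forecast that C3-N2 would still be long there and close only later does not hold. At 51% of that stretch the path is not yet at its end: the energy there lies 52.5 kcal/mol above the minimum at the product end of the path. The step as a whole has a reaction energy in electronic energy between the minima at the two ends of the path at B3LYP-D3(BJ)/def2-SVP in the gas phase that comes to 9.1 kcal/mol.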